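Start with the drawing, `[H]/N=[C:1](/C)[C@@:7](C)(O)[C:4](C)=[O:2]>>[H]/N=[C:1](/C)[O:2]/[C:4](C)=[C:7](\C)O`: C7, a stereocentre as drawn, bears a methyl group and a hydroxyl group, and its two remaining bonds run to C1 and C4. C1 is an imine carbon, with a methyl group of its own and a double bond to a nitrogen that carries one hydrogen, while C4 is a ketone carbon, with a methyl group and a double bond to O2. What changes in this step is this: a carbon-oxygen bond forms, a carbon-carbon bond breaks, a carbon-carbon single bond becomes a double bond and a carbon-oxygen double bond becomes a single bond; the class of this step holds steps that start from one molecule, taken from two public data sets and computed anew, that share one pattern of such changes with it. In the steps of one class the same bonds change and the same ones share an atom; the members have at most 10 non-hydrogen atoms.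

Which atoms do you need to watch? Four of them: C1, C7, C4 and O2, which in the reactant make an open chain running from the imine carbon through C7 and C4 to the ketone oxygen. What happens to the two ends of that chain? C1-O2 forms, and this joins the imine carbon to the oxygen. C7-C1 breaks, and you can see from the drawing that C1 keeps its methyl group and its nitrogen through the change of partner. C7-C4 rises to a double bond, and C4-O2 drops to a single bond. At the saddle point the four reacting atoms form a ring. And what is new in the product, `[H]/N=[C:1](/C)[O:2]/[C:4](C)=[C:7](\C)O`? O2 now bridges C4 and C1, and the new double bond joins C4, bearing its methyl group and O2, to C7, bearing its methyl and hydroxyl groups.

The two barriers are taken from the minimum at the reactant end of the path; one level serves throughout, B3LYP-D3(BJ)/def2-SVP, for geometries and harmonic frequencies too; free energies are for an ideal gas at 1 atm, 298.15 K; in this class one molecule passes through the saddle point. To the electronic barrier are added the changes in zero-point energy and thermal enthalpy and the entropy term, which is minus the temperature times the change in entropy. -2.0 kcal/mol: that is the correction of this step, whose barrier is 70.8 kcal/mol in electronic energy and 68.8 kcal/mol in free energy. 244 steps of the class are counted: their median correction is -1.8 kcal/mol, and four of five run from -3.2 kcal/mol to -0.4 kcal/mol; this step's correction lies inside that range. To estimate a further step of this class, take 1.8 kcal/mol off its electronic barrier and expect to be within 1.4 kcal/mol, as for at least four in five counted steps. Here: 69.0 kcal/mol with the median correction, 68.8 kcal/mol by the calculation: 0.2 kcal/mol apart, inside the margin.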